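A: Start with the drawn reactant, `CC[C@H:5]1[O:9][C:8](=O)[C:1]1(C)C`. The drawn ring has four atoms.

B: Which groups sit on it?

A: C5 carries an ethyl group and a hydrogen, and it is bonded to O9 and to C1. C1 carries two methyl groups and is also bonded to C8, the carbonyl carbon, which closes the ring through O9.

B: And the step itself?

A: The whole reaction is `CC[C@H:5]1[O:9][C:8](=O)[C:1]1(C)C>>CC[CH:5]=[C:1](C)C.O=[C:8]=[O:9]`. C1-C8 breaks and C5-O9 breaks. C1-C5 rises to a double bond in the alkene, and O9-C8 rises to a double bond in carbon dioxide. As drawn, from left to right, this step is a loss of carbon dioxide from a beta-lactone ([2+2] cycloreversion to an alkene).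

B: Where were the structures found?

A: The saddle point and the minima on both sides were optimised at B3LYP-D3(BJ)/def2-SVP in the gas phase. Every other level here is a single point on those geometries.

B: Then two things are open. What does each change of level do to the barrier, and how high is the barrier at each level?

A: We need the convention for that. Unless something else is named, an energy here is an electronic energy at B3LYP-D3(BJ)/def2-SVP in the gas phase, and a barrier is counted from the reactant at its lowest located minimum.

B: Take a change of basis set alone. What does it do?

A: In electronic energy in the gas phase, the change from B3LYP-D3(BJ)/def2-SVP to B3LYP-D3(BJ)/def2-TZVP//B3LYP-D3(BJ)/def2-SVP lowers the barrier, counted from the reactant at its lowest located minimum, by 2.4 kcal/mol.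

B: And a change of functional on that same basis set?

A: In electronic energy in the gas phase, the change from B3LYP-D3(BJ)/def2-SVP to PBE0-D3(BJ)/def2-TZVP//B3LYP-D3(BJ)/def2-SVP raises the barrier, counted from the reactant at its lowest located minimum, by 2.8 kcal/mol.

B: What of a further functional, on the basis set we began with?

A: In electronic energy in the gas phase, the change from B3LYP-D3(BJ)/def2-SVP to ωB97X-D/def2-SVP//B3LYP-D3(BJ)/def2-SVP raises the barrier, counted from the reactant at its lowest located minimum, by 6.8 kcal/mol.

B: And a change of both functional and basis set?

A: In electronic energy in the gas phase, the change from B3LYP-D3(BJ)/def2-SVP to M06-2X/6-31G(d)//B3LYP-D3(BJ)/def2-SVP raises the barrier, counted from the reactant at its lowest located minimum, by 7.9 kcal/mol.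

B: Those are differences. What are the barriers themselves, in the same order?

A: For the geometry's own level, the calculation finds a barrier of 35.7 kcal/mol in electronic energy above the reactant at its lowest located minimum at B3LYP-D3(BJ)/def2-SVP in the gas phase. Next comes a barrier of 33.3 kcal/mol in electronic energy above the reactant at its lowest located minimum at B3LYP-D3(BJ)/def2-TZVP//B3LYP-D3(BJ)/def2-SVP in the gas phase. Then there is a barrier of 38.5 kcal/mol in electronic energy above the reactant at its lowest located minimum at PBE0-D3(BJ)/def2-TZVP//B3LYP-D3(BJ)/def2-SVP in the gas phase. The fourth entry is a barrier of 42.5 kcal/mol in electronic energy above the reactant at its lowest located minimum at ωB97X-D/def2-SVP//B3LYP-D3(BJ)/def2-SVP in the gas phase. The fifth is a barrier of 43.6 kcal/mol in electronic energy above the reactant at its lowest located minimum at M06-2X/6-31G(d)//B3LYP-D3(BJ)/def2-SVP in the gas phase.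

B: One barrier is still open. What is it?

A: The computed figure there is a barrier of 36.7 kcal/mol in electronic energy above the reactant at its lowest located minimum at B3LYP/def2-SVP//B3LYP-D3(BJ)/def2-SVP in the gas phase.

B: Now the two sides of the reaction. What is the reaction energy, in the same order?

A: The geometry's own level has a reaction energy of -7.7 kcal/mol in electronic energy between the separate, relaxed molecules of the two sides at B3LYP-D3(BJ)/def2-SVP in the gas phase. Next stands a reaction energy of -13.3 kcal/mol in electronic energy between the separate, relaxed molecules of the two sides at B3LYP-D3(BJ)/def2-TZVP//B3LYP-D3(BJ)/def2-SVP in the gas phase. Then comes a reaction energy of -5.3 kcal/mol in electronic energy between the separate, relaxed molecules of the two sides at PBE0-D3(BJ)/def2-TZVP//B3LYP-D3(BJ)/def2-SVP in the gas phase. The fourth entry is a reaction energy of -3.5 kcal/mol in electronic energy between the separate, relaxed molecules of the two sides at ωB97X-D/def2-SVP//B3LYP-D3(BJ)/def2-SVP in the gas phase. The fifth is a reaction energy of -2.5 kcal/mol in electronic energy between the separate, relaxed molecules of the two sides at M06-2X/6-31G(d)//B3LYP-D3(BJ)/def2-SVP in the gas phase. The list closes with a reaction energy of -12.3 kcal/mol in electronic energy between the separate, relaxed molecules of the two sides at B3LYP/def2-SVP//B3LYP-D3(BJ)/def2-SVP in the gas phase.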